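Begin with what the forecaster could see: the drawn structures, the list of bonds that change and the question to be answered. It could see no number from the calculation, so every length and energy had to be reasoned toward.

As drawn, from left to right, this step is a transfer of two hydrogens from an amine borane to a carbonyl group.

Partner A is `[BH3-:3][NH3+:9]`, which bears H3, B3, H9 and N9, and partner B is `COc1ccc(C[CH:5]=[O:8])cc1`, which bears C5 and O8. In partner A, B3 and N9 are joined, and each carries three hydrogens: H3 is one of those on B3 and H9 is one of those on N9. In partner B, C5 is double-bonded to O8 and also bears one hydrogen and a methylene group. That methylene links C5 to a benzene ring with a methoxy group in the para position. The drawing settles what must happen to the bonds. H3-C5 and H9-O8 form, B3-H3 and H9-N9 break, and C5-O8 drops to a single bond. The drawing settles nothing about distances or heights.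

The forecaster reasoned that the move of H3 to C5 would carry the main electronic reorganization. The forecaster reasoned that H9 would at the outset mainly polarize the carbonyl group and would complete its move to O8 only once negative charge had gathered there. It expected H3 to be well on its way to C5 at the transition state, while H9-N9 should be only slightly stretched. The forecaster concluded that the transition state would be early. The forecaster argued that the methylene should keep the ring and its methoxy group from acting strongly on the carbonyl group. It judged that carbonyl group a moderately good acceptor for H3. It reasoned that partner A would have to give up its dative structure. The forecaster judged that these two points should fix the height of the barrier.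

What has to be known first? The distances at the saddle point, starting with the bond that carries H3 to carbon. For scale, the path ends with H3-C5 at 1.11 Å at the product end of the path. The optimised saddle point has H3-C5 at 1.37 Å at the transition state. The forecast of 1.45 Å for H3-C5 was 0.08 Å too long, which counts as a hit.

What about the bond that holds H9 to nitrogen? The path starts with H9-N9 at 1.03 Å at the reactant end of the path, and the saddle point has H9-N9 at 1.15 Å at the transition state. The forecast of 1.15 Å for H9-N9 was exactly right, which counts as a hit.

The remaining two bonds deserve the same check. The path opens with B3-H3 at 1.23 Å at the reactant end of the path, and the saddle point has B3-H3 at 1.38 Å at the transition state. That saddle point also has H9-O8 at 1.36 Å, and the path ends with H9-O8 at 0.97 Å at the product end of the path.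

How far has each bond come? Distances between different pairs of atoms need a common measure. By bond order is meant the Wiberg bond order in the IAO basis, by charge the IAO charge, at B3LYP-D3(BJ)/def2-SVP. The bond order of H3-C5 at the transition state, 0.44, is larger than that of H9-O8, 0.29. The bond order of B3-H3 at the transition state, 0.50, is smaller than that of H9-N9, 0.60. In terms of progress, H3-C5 has covered 47% of the way to its product bond order at the transition state, and B3-H3 has covered 49% of the way to its product bond order. On the proton's side, H9-O8 has covered 31% of the way to its product bond order, and H9-N9 has covered 31% of the way to its product bond order. The four forming and breaking bonds have made 39% of their change in bond order on average. The blind forecast that the transition state would be early holds: the transition state is early. Along the path the bonds change in one stage.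

What of the two bonds between heavy atoms, which stay in place throughout? The saddle point has a C5-O8 bond order of 1.37 at the transition state and a B3-N9 bond order of 0.92.

Where does charge move on the boron side? The path starts with -0.35 e on B3 at the reactant end of the path, and the saddle point has -0.16 e on B3 at the transition state. Which pair of frontier orbitals lies closer? The gap from the HOMO of partner B to the LUMO of partner A at B3LYP-D3(BJ)/def2-SVP, 6.2 eV, is smaller than the gap from the HOMO of partner A to the LUMO of partner B at B3LYP-D3(BJ)/def2-SVP, 6.7 eV.

Now the cost of getting there. What follows is electronic energy at ωB97M-V/def2-TZVP on geometries from B3LYP-D3(BJ)/def2-SVP in the gas phase wherever nothing else is named, with each barrier counted from the complex of the two partners. What does it take to bend each partner into its saddle-point shape? The electronic distortion energy of partner A at B3LYP-D3(BJ)/def2-SVP in the gas phase, 21.0 kcal/mol, is larger than that of partner B, 15.7 kcal/mol. What do the two bent partners offer each other in return? Their contact brings an electronic interaction energy of -42.0 kcal/mol between the two distorted partners at the transition state at B3LYP-D3(BJ)/def2-SVP in the gas phase.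

Where does the step finish? The step as a whole comes out at a reaction energy of -19.0 kcal/mol in electronic energy between the minima at the two ends of the path at ωB97M-V/def2-TZVP//B3LYP-D3(BJ)/def2-SVP in the gas phase.

Last, how high is the climb? The computed path has a barrier in electronic energy above the complex of the two partners at ωB97M-V/def2-TZVP//B3LYP-D3(BJ)/def2-SVP in the gas phase that comes to 14.0 kcal/mol. The blind forecast of 24.0 kcal/mol for the barrier in electronic energy above the complex of the two partners at ωB97M-V/def2-TZVP//B3LYP-D3(BJ)/def2-SVP in the gas phase was 10.0 kcal/mol too high.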